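`CCC[Si-:7](CCC)[S@H+:9]C`

Two propyl groups sit on Si7 and a methyl group sits on S9 in the step `CCC[Si-:7](CCC)[S@H+:9]C>>CCC[SiH:7](CCC)[S:9]C`. As drawn, from left to right, this step is a shift of a hydrogen from sulfur to silicon in the Lewis adduct of a silylene with a single thiol molecule, the second half of the insertion into the S-H bond, computed in the gas phase. The reactant `CCC[Si-:7](CCC)[SH+:9]C` has three bonds at Si7, two to propyl carbons and one to S9, and a formal negative charge on that silicon. S9 bears a formal positive charge and three bonds, to Si7, to the methyl carbon and to H9, and it is drawn as a stereocentre. In the product `CCC[SiH:7](CCC)[S:9]C` no atom carries a formal charge; Si7 has four bonds and S9 has two. The S9-H9 bond breaks and the Si7-H9 bond forms: H9 passes from S9 to the silicon atom directly bonded to it. A barrier is counted from the reactant at its lowest located minimum; nothing was optimised in a solvent model: the gas-phase geometries are kept, and the energy in such a model is computed on them as they are; the level is B3LYP-D3(BJ)/def2-SVP throughout, and the kind of energy is electronic. The barrier of this step is 10.8 kcal/mol in the gas phase, 14.3 kcal/mol in a conductor-like polarizable continuum model of acetonitrile: a change of +3.5 kcal/mol. With 141 steps of this class counted, the same change of medium shifts the barrier by +3.7 kcal/mol in the median, and by +2.8 kcal/mol to +4.6 kcal/mol in eight of ten; this step belongs to those counted and lies within that span. Should a further step of the class come up, add 3.7 kcal/mol to its barrier in the gas phase to estimate the one in the conductor-like model of acetonitrile, plus or minus 0.9 kcal/mol, the span's greatest distance from the median; no error of a continuum model is in that margin, only the spread of the shift. Carried out on this step, the rule gives 10.8 kcal/mol plus 3.7 kcal/mol, that is 14.5 kcal/mol; the barrier computed in the conductor-like model of acetonitrile is 14.3 kcal/mol, so that 0.2 kcal/mol lies between the two, inside the margin; without the 3.7 kcal/mol of the rule the gap is 3.5 kcal/mol.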